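What does the step `CC(C)CC[S:2][O:1][CH2:5][C:7]#[CH:8]>>CC(C)CC[S@@:2]([CH:8]=[C:7]=[CH2:5])=[O:1]` do at its reacting atoms, and what is its barrier? In the reactant `[CH:8]#[C:7][CH2:5][O:1][S:2]CCC(C)C`, the sulfur S2 carries a branched five-carbon alkyl chain, with two methylene groups between S2 and the isopropyl end, and a single bond to O1. O1 links S2 to the methylene carbon C5. C5 stands next to the alkyne carbon C7, and C7 is triple-bonded to the terminal carbon C8, which bears one hydrogen. C5 carries two hydrogens, and the three-carbon unit C5, C7, C8 has no further substituent.

As drawn, from left to right, this step is a [2,3]-sigmatropic rearrangement of a propargylic sulfenate to an allenyl sulfoxide.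

One bond forms and one breaks. The new bond is C8-S2: the alkyne end that bears the hydrogen attaches to sulfur. C5-O1 breaks, and O1 then stays on S2 alone. O1-S2 rises to a double bond. C7-C5 rises to a double bond as well, and C8-C7, a triple bond in the reactant, is a double bond in the product. At the saddle point the reacting atoms S2, O1, C5, C7 and C8 form a ring of five atoms. The product `[CH2:5]=[C:7]=[CH:8][S@@:2](=[O:1])CCC(C)C` is thus an allene with a methylene end at C5 and the sulfur on C8, which keeps its hydrogen. S2 now bears the alkyl chain, the doubly bonded O1 and C8, and it is drawn with a defined configuration.

Electronic energies in the gas phase, barriers from the reactant at its lowest located minimum; both levels on geometries from B3LYP-D3(BJ)/def2-SVP. At B3LYP/def2-SVP this step's barrier is 23.8 kcal/mol, at B3LYP-D3(BJ)/def2-SVP 21.7 kcal/mol: a move by -2.1 kcal/mol. The 65 steps of its class computed alike show -2.3 kcal/mol in the median for that change, eight of ten between -4.0 kcal/mol and -0.8 kcal/mol: this step lies inside that span. The barrier at B3LYP/def2-SVP with the class's median added came within 1.7 kcal/mol of the barrier at B3LYP-D3(BJ)/def2-SVP in eight of ten or more of these steps: allow for as much on a next step of the class. For this step the sum is 21.5 kcal/mol and the barrier at B3LYP-D3(BJ)/def2-SVP 21.7 kcal/mol: 0.2 kcal/mol apart, within the allowance; without the median added the miss is 2.1 kcal/mol; this step is itself among the 65 steps counted.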